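`C[Se@@:8](=[O:5])[CH2:4]/[CH:6]=[CH:9]/c1cccc(C(F)(F)F)c1`

Five atoms, Se8, O5, C9, C6 and C4, make up the ring in which the bonds change in this step: `C[Se@@:8](=[O:5])[CH2:4]/[CH:6]=[CH:9]/c1cccc(C(F)(F)F)c1>>C[Se:8][O:5][C@@H:9](c1cccc(C(F)(F)F)c1)[CH:6]=[CH2:4]`. As drawn, from left to right, this step is a [2,3]-sigmatropic rearrangement of an allylic sulfoxide or selenoxide (the Mislow-Evans type).

The drawing shows what has to happen. Selenium starts with three partners: a methyl group, the oxygen O5 and the chain through C4. The other end of that chain, C9, bears the aromatic ring with its trifluoromethyl group. The new bond C9-O5 forms. The bond C4-Se8 breaks. C6-C4 rises to a double bond, while C9-C6 drops to a single bond. Se8-O5 drops to a single bond as well. So the oxygen ends up between selenium and C9, and C4 ends up as the methylene end of a new vinyl group.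

A chemist planning this step wants one figure for the climb, yet one saddle point can be quoted as several barriers, all correct. How high is the climb in bare electronic energy? Where does it stand once vibrations and thermal terms go in? How far do the treatment of low modes and the choice of standard state move it? And where does the step end, measured against its start?

A common footing comes first: the level is ωB97M-V/def2-TZVP//B3LYP-D3(BJ)/def2-SVP in the gas phase, the energies are given in electronic energy and a barrier is counted from the minimum at the reactant end of the path, unless something else is named. Getting from the selenoxide to the saddle point takes a 16.4 kcal/mol barrier at ωB97M-V/def2-TZVP//B3LYP-D3(BJ)/def2-SVP in the gas phase, in electronic energy, above the minimum at the reactant end of the path.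

Zero-point energy is the energy of vibration that a molecule keeps even in its lowest state. With this term in, the climb comes out as a 15.8 kcal/mol barrier at ωB97M-V/def2-TZVP//B3LYP-D3(BJ)/def2-SVP in the gas phase, in electronic energy with zero-point energy, above the minimum at the reactant end of the path. At B3LYP-D3(BJ)/def2-SVP in the gas phase, electronic energy with zero-point energy in place of electronic energy moves the barrier, counted from the minimum at the reactant end of the path, by 0.6 kcal/mol: the two values count as about the same.

Enthalpy is the next kind of energy, and here the step shows a 15.5 kcal/mol barrier at ωB97M-V/def2-TZVP//B3LYP-D3(BJ)/def2-SVP in the gas phase, in enthalpy, above the minimum at the reactant end of the path. At B3LYP-D3(BJ)/def2-SVP in the gas phase, enthalpy in place of electronic energy moves the barrier, counted from the minimum at the reactant end of the path, by 0.9 kcal/mol: the two values count as about the same.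

The harmonic treatment brings a 16.7 kcal/mol barrier at ωB97M-V/def2-TZVP//B3LYP-D3(BJ)/def2-SVP in the gas phase, in free energy (harmonic, 1 atm), above the minimum at the reactant end of the path. With the other standard state, the step has a 16.7 kcal/mol barrier at ωB97M-V/def2-TZVP//B3LYP-D3(BJ)/def2-SVP in the gas phase, in free energy (harmonic, 1 M), above the minimum at the reactant end of the path.

The low modes are the next thing to change. Their treatment after Grimme brings a 16.3 kcal/mol barrier at ωB97M-V/def2-TZVP//B3LYP-D3(BJ)/def2-SVP in the gas phase, in free energy (low modes after Grimme, 1 atm), above the minimum at the reactant end of the path. With the other standard state, the same treatment gives a 16.3 kcal/mol barrier at ωB97M-V/def2-TZVP//B3LYP-D3(BJ)/def2-SVP in the gas phase, in free energy (low modes after Grimme, 1 M), above the minimum at the reactant end of the path.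

That leaves the end of the path. The step has a -13.7 kcal/mol reaction energy at B3LYP-D3(BJ)/def2-SVP in the gas phase, in electronic energy, between the minima at the two ends of the path. The path shows a -12.3 kcal/mol reaction energy at ωB97M-V/def2-TZVP//B3LYP-D3(BJ)/def2-SVP in the gas phase, in electronic energy, between the minima at the two ends of the path.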